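`C[Si](C)(C)O[C@@H:1]1[CH2:2][O:6][C:5]1=O`

C1-C2, O6-C5, C1-C5 and C2-O6 are the bonds at issue in `C[Si](C)(C)O[C@@H:1]1[CH2:2][O:6][C:5]1=O>>C[Si](C)(C)O[CH:1]=[C:5]=O.[CH2:2]=[O:6]`. The step drawn here, read from left to right, is a [2+2] cycloreversion of a beta-lactone to a ketene and a carbonyl compound. The reactant, `C[Si](C)(C)O[C@@H:1]1[CH2:2][O:6][C:5]1=O`, holds a four-membered ring of C1, C2, O6 and C5. C5 is the carbonyl carbon of the lactone: it carries an exocyclic oxygen by a double bond and is joined to the ring oxygen O6 by a single bond. C2 is a methylene group between C1 and O6, with two hydrogens and no other substituent. C1 is the one stereocentre of the molecule: besides its two ring neighbours, C2 and C5, it bears a hydrogen and a trimethylsilyloxy group, whose oxygen links the ring to a silicon with three methyl groups. Around the ring, the changes alternate: C1-C2 breaks, C2-O6 rises to a double bond, O6-C5 breaks, and C1-C5 rises to a double bond. The two bonds that break lie opposite each other in the ring, and so do the two that rise to double bonds. No pair of atoms that is unbonded in the reactant becomes bonded in the products. The ring is gone, and two molecules stand in its place. One is the ketene `C[Si](C)(C)O[CH:1]=[C:5]=O`, in which C1 bears the hydrogen and the trimethylsilyloxy group and is no longer a stereocentre, while C5 has two double bonds, one to C1 and one to its oxygen. The other is formaldehyde, `[CH2:2]=[O:6]`, made up of C2 with its two hydrogens and O6. Barriers from the reactant at its lowest located minimum, in electronic energy, in the gas phase, on geometries optimised at B3LYP-D3(BJ)/def2-SVP. 53.7 kcal/mol at B3LYP-D3(BJ)/def2-SVP, 50.4 kcal/mol at B3LYP-D3(BJ)/def2-TZVP: this step's barrier moves by -3.3 kcal/mol between the two. Over 164 steps of the class, computed alike, that change has a median of -2.8 kcal/mol; its middle eight tenths run from -3.6 kcal/mol to -2.3 kcal/mol: this step lies inside that span. In eight of ten or more of these steps the class's median, added to the barrier at B3LYP-D3(BJ)/def2-SVP, gave the barrier at B3LYP-D3(BJ)/def2-TZVP to within 0.8 kcal/mol: on a next step of the class computed alike allow for that much. This step's own sum, 50.9 kcal/mol, misses its barrier at B3LYP-D3(BJ)/def2-TZVP by 0.5 kcal/mol: within the allowance; with nothing added the two barriers lie 3.3 kcal/mol apart; this step is one of the 164 steps counted. B3LYP-D3(BJ)/def2-TZVP puts this step's barrier too low: on the same geometries ωB97M-V/def2-TZVP gives 59.7 kcal/mol.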